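`CC[C:1](CC)=[CH:7][CH2:5][N:9]=[N+:8]=[N-:4]`

Bonds to make and break: N4-C1 forms and N9-C5 breaks, in `CC[C:1](CC)=[CH:7][CH2:5][N:9]=[N+:8]=[N-:4]>>CC[C:1](CC)([CH:7]=[CH2:5])[N:4]=[N+:8]=[N-:9]`. The step drawn here, read from left to right, is a [3,3]-sigmatropic shift of an allylic azide (Winstein rearrangement). The reactant is an azide on a three-carbon allyl unit. C5 is a methylene carbon carrying N9, C7 is an alkene carbon with one hydrogen, and C1 is the other alkene carbon, with no hydrogen and two ethyl groups. The azide runs N9, N8, N4, with the positive charge on N8 and the negative charge on the end atom N4. The new bond N4-C1 joins that end nitrogen to the alkene carbon at the opposite end of the allyl unit from C5. C5-C7 rises to a double bond, and C7-C1 drops to a single bond. C5 becomes a terminal methylene with two hydrogens, and C7 and C5 make up a vinyl group on C1. C1 in the product holds two ethyl groups, the vinyl group and N4. N4 is now the carbon-bound nitrogen of the azide, N8 carries the positive charge, and the negative charge sits on N9, now the free end. The zero of every barrier is the reactant at its lowest located minimum; the structures are the gas-phase ones throughout, and a solvent model is laid on them in single-point calculations; one level serves throughout, B3LYP-D3(BJ)/def2-SVP, and the energies are electronic. The barrier of this step is 23.0 kcal/mol in the gas phase, 22.0 kcal/mol in a conductor-like polarizable continuum model of toluene: the change of medium shifts the barrier by -1.0 kcal/mol. Across the 140 steps counted in this class, a median shift of -0.9 kcal/mol is found, and a span of -1.4 kcal/mol to -0.4 kcal/mol for eight of ten; this step, itself counted, lies within that span. For a further step that belongs to this class, its barrier in the gas phase less 0.9 kcal/mol stands for the one in the conductor-like model of toluene; the margin that goes with the estimate is 0.5 kcal/mol, the span's greatest distance from the median; that margin is on the change of medium alone; at 0.5 kcal/mol the margin is over half of the median's 0.9 kcal/mol: the rule says which way the barrier shifts rather than how far. This step's barrier by the rule is 23.0 kcal/mol less 0.9 kcal/mol, which is 22.1 kcal/mol, beside 22.0 kcal/mol computed in the conductor-like model of toluene, and that leaves 0.1 kcal/mol, inside the margin; had nothing been taken off, 1.0 kcal/mol would lie between the two.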